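We start with the ring of five atoms in which the bonds change, and we draw its two parts on the board. `Fc1c(F)c(F)c([N:7]=[N+:2]=[N-:9])c(F)c1F` brings the chain N7, N2, N9, with the pentafluorophenyl ring on N7. `CO/[CH:3]=[CH:5]/C=O` brings C3, which carries the methoxy group, and C5, which carries the formyl group. N2 stands in the middle of the chain and takes no new bond to carbon. Each end of the chain has to find a carbon, and there are two ways of pairing them.

One pairing is the formyl-bearing carbon at terminal nitrogen path, where N7-C3 and N9-C5 form: `Fc1c(F)c(F)c([N:7]=[N+:2]=[N-:9])c(F)c1F.CO/[CH:3]=[CH:5]/C=O>>CO[C@@H:3]1[N:7](c2c(F)c(F)c(F)c(F)c2F)[N:2]=[N:9][C@H:5]1C=O`. The other is the formyl-bearing carbon at substituted nitrogen path, where N7-C5 and N9-C3 form: `Fc1c(F)c(F)c([N:7]=[N+:2]=[N-:9])c(F)c1F.CO/[CH:3]=[CH:5]/C=O>>CO[C@H:3]1[N:9]=[N:2][N:7](c2c(F)c(F)c(F)c(F)c2F)[C@@H:5]1C=O`. We shall call them the terminal nitrogen path and the substituted nitrogen path. Let us read the two products slowly. Each holds a five-membered ring of three nitrogens and two carbons. In one, the formyl-bearing C5 is bonded to N9 and the methoxy-bearing C3 to N7, the nitrogen with the fluorinated ring. In the other, C5 is bonded to N7 and C3 to N9. On both drawings C3-C5 drops to a single bond, and N7-N2 drops to a single bond. Both transition states are s-cis: the non-reacting carbonyl group on C5 has its oxygen on the same side of its bond to C5 as the double bond.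

So what do we want to know? How far have the new bonds come at each transition state? How high does each barrier stand, and which path has the smaller one? Do the two saddle points differ in where they stand along the way?

We fix our terms for the structures: the charges are IAO charges and the bond orders are of Wiberg's kind, in the IAO basis, at B3LYP-D3(BJ)/def2-SVP.

We walk the terminal nitrogen path up to its saddle point. In the calculation, on average the two forming bonds stand at 37% of their change in bond order at the transition state of the formyl-bearing carbon at terminal nitrogen path. The two carbons of the old double bond show 0.15 e on C3 and -0.26 e on C5.

Now we walk the substituted nitrogen path up to its own saddle point. Here on average the two forming bonds stand at 41% of their change in bond order at the transition state of the formyl-bearing carbon at substituted nitrogen path. The same two carbons show 0.11 e on C3 and -0.17 e on C5.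

Now we need energies, and one convention for them: unless something else is named, barriers are counted from the separated molecules and given in electronic energy, in the gas phase, at ωB97M-V/def2-TZVP//B3LYP-D3(BJ)/def2-SVP. Setting the two saddle points side by side, from the formyl-bearing carbon at substituted nitrogen path to the formyl-bearing carbon at terminal nitrogen path the barrier in electronic energy above the separated molecules at ωB97M-V/def2-TZVP//B3LYP-D3(BJ)/def2-SVP in the gas phase goes down by 5.9 kcal/mol, from 24.4 kcal/mol to 18.5 kcal/mol. The formyl-bearing carbon at terminal nitrogen path is favoured over the formyl-bearing carbon at substituted nitrogen path, of the paths computed.

And the two ring products, once they are formed? The reaction energy in electronic energy between the separate, relaxed molecules of the two sides at ωB97M-V/def2-TZVP//B3LYP-D3(BJ)/def2-SVP in the gas phase on the formyl-bearing carbon at terminal nitrogen path, -24.0 kcal/mol, is lower than that on the formyl-bearing carbon at substituted nitrogen path, -21.6 kcal/mol.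

Next we ask what sets the two saddle points apart, one question at a time. How much of the bond change has each one reached? The mean share of their change in bond order that the two forming bonds have made at the transition state of the formyl-bearing carbon at substituted nitrogen path, 41%, and that at the transition state of the formyl-bearing carbon at terminal nitrogen path, 37%, are about the same. Do the two forming bonds keep pace with each other? The synchronicity at the transition state of the formyl-bearing carbon at substituted nitrogen path, 0.87, is smaller than that at the transition state of the formyl-bearing carbon at terminal nitrogen path, 0.95. Where does each saddle point stand along its own path? The transition state of the formyl-bearing carbon at terminal nitrogen path is early, and the transition state of the formyl-bearing carbon at substituted nitrogen path is central.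

Charge also sits on the two ends of the nitrogen chain. At these saddle points, the charge on N7 at the transition state of the formyl-bearing carbon at terminal nitrogen path, -0.19 e, is more negative than that at the transition state of the formyl-bearing carbon at substituted nitrogen path, -0.16 e, while the charge on N9 at the transition state of the formyl-bearing carbon at terminal nitrogen path, -0.13 e, is more positive than that at the transition state of the formyl-bearing carbon at substituted nitrogen path, -0.17 e.

Another pair of barriers belongs on the board: the barrier in electronic energy above the separated molecules at B3LYP-D3(BJ)/def2-SVP in the gas phase on the formyl-bearing carbon at substituted nitrogen path, 18.2 kcal/mol, is higher than that on the formyl-bearing carbon at terminal nitrogen path, 11.8 kcal/mol.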